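Let me lay out the step as drawn: `Cc1c(C(=O)O)oc2c[c:5](-c3ccccc3)[cH:1][c:2]([O:6][C:7](C)(C)[CH:9]=[CH2:3])c12>>Cc1c(C(=O)O)oc2c1[C:2](=[O:6])[C@@H:1]([CH2:3][CH:9]=[C:7](C)C)[C:5](c1ccccc1)=C2`

C3-C1 has to form. C7-O6 has to break. That makes one bond made and one bond broken. Read left to right, the step is a Claisen rearrangement of an allyl aryl ether.

Now I read the groups. O6 sits on C2 of the benzene ring. C7 carries O6 and two methyl groups. C9 links C7 to C3, and C3 is a methylene end, double-bonded to C9. C1 is a ring carbon with one hydrogen. Its neighbours are C2 and C5, and C5 bears the phenyl group. The fused furan ring, with its methyl group and its carboxylic acid group, joins the benzene ring next to C2.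

Next, the product side. O6-C2 rises to a double bond, a ketone. C9-C7 rises to a double bond, and the two methyl groups stay on C7. C3-C9 drops to a single bond. C2-C1 and C1-C5 each drop to a single bond, and C1 keeps its hydrogen beside the new bond to C3.

So five further bonds change along with the two main ones. What are the two main distances? The reactant has C7-O6 at 1.45 Å at the reactant end of the path. The product has C3-C1 at 1.57 Å at the product end of the path. How long are they at the saddle point? The transition state shows 2.23 Å for C3-C1 and 2.10 Å for C7-O6 at the transition state.

How far has each bond changed there? I need my measure now: bond orders are Wiberg's, from GFN2-xTB. For the two main bonds I read a C3-C1 bond order of 0.30 at the transition state and a C7-O6 bond order of 0.28. Around C1 in the ring I get a C2-C1 bond order of 1.22 and a C1-C5 bond order of 1.23. At the oxygen I note an O6-C2 bond order of 1.44. In the chain I see a C9-C7 bond order of 1.38 and a C3-C9 bond order of 1.52.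

How high is this saddle point, and where does the step finish? I fix the convention: read electronic energy, gas phase, counted from the minimum at the reactant end of the path, where nothing else is named. OrbMol v2, a neural network potential, gave the geometries and energies. The calculation gives a barrier of 30.3 kcal/mol. The step closes with a 1.0 kcal/mol reaction energy between the minima at the two ends of the path. Only one starting conformer was followed. The potential was fitted to reproduce ωB97M-V/def2-TZVPD. The energy of the saddle point was lowered by three tenths of a kcal/mol, a correction fitted to DFT on steps of this kind.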